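Start with the drawing: `C1CC1[N+:2](=[CH2:3])[O-:9].CC(=O)N(C)C[C:1]#[CH:4]>>CC(=O)N(C)C[C:1]1=[CH:4][O:9][N:2](C2CC2)[CH2:3]1`. On the left, N2 carries a cyclopropyl ring, C3 is a methylene end and O9 bears the formal negative charge. In the other molecule, C4 is the terminal carbon with its one hydrogen, and C1 carries a methylene group leading to an amide nitrogen.

The step drawn here, read from left to right, is a 1,3-dipolar cycloaddition of a nitrone to an alkyne.

What must change between the two sides? Two bonds form, C3-C1 and O9-C4, and C3-N2 drops to a single bond. C1-C4 is drawn triple on the left and double on the right. The product holds a five-membered ring.

What could be guessed from this alone? The forecaster reasoned that the alkyne was essentially unactivated, with no conjugating acceptor to bring the barrier down. The barrier should then be governed by the ordinary frontier-orbital gap. The forecaster thought that the unsubstituted C3 would be reactive and that the cyclopropyl group would add little cost. It judged that having substituted C1 next to C3 would carry a small penalty. The forecaster expected that trading pi bonding for two sigma bonds would be strongly exothermic. It thought that weak alkyne pi bonds and a stable product ring would add to this.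

A figure means nothing until its terms are fixed: unless something else is named, an energy here is an electronic energy at ωB97M-V/def2-TZVP on geometries from B3LYP-D3(BJ)/def2-SVP in the gas phase and a barrier is counted from the separated molecules. The calculation gives a 13.7 kcal/mol barrier in electronic energy above the separated molecules at ωB97M-V/def2-TZVP//B3LYP-D3(BJ)/def2-SVP in the gas phase. The blind forecast of 17.0 kcal/mol for the barrier in electronic energy above the separated molecules at ωB97M-V/def2-TZVP//B3LYP-D3(BJ)/def2-SVP in the gas phase was 3.3 kcal/mol too high.

Is that the only honest starting point? The partners can also sit together in a minimum before they react, and from there the climb comes out as an 18.3 kcal/mol barrier in electronic energy above the complex of the two partners at ωB97M-V/def2-TZVP//B3LYP-D3(BJ)/def2-SVP in the gas phase. How far apart do the two zeros lie on the geometry's own footing? Counted from the complex of the two partners the barrier in electronic energy at B3LYP-D3(BJ)/def2-SVP in the gas phase is 6.3 kcal/mol higher than counted from the separated molecules. One caution: in a basis of this size each partner borrows the other's basis functions once the two are close, which lowers the complex and the transition state by a few kcal/mol against the separated molecules (basis-set superposition).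

How much of the figure hangs on the method? Level after level on the same structures (the saddle point and the minima on both sides, from B3LYP-D3(BJ)/def2-SVP), the barrier in electronic energy above the separated molecules in the gas phase reads 8.9 kcal/mol at B3LYP-D3(BJ)/def2-SVP, 13.4 kcal/mol at B3LYP-D3(BJ)/def2-TZVP, 13.3 kcal/mol at M06-2X/6-311+G(d,p) and 13.7 kcal/mol at ωB97M-V/def2-TZVP. One shift at a time: in electronic energy in the gas phase, the change from B3LYP-D3(BJ)/def2-SVP to B3LYP-D3(BJ)/def2-TZVP//B3LYP-D3(BJ)/def2-SVP raises the barrier, counted from the separated molecules, by 4.5 kcal/mol. The other method brings its own shift: in electronic energy in the gas phase, the change from B3LYP-D3(BJ)/def2-SVP to M06-2X/6-311+G(d,p)//B3LYP-D3(BJ)/def2-SVP raises the barrier, counted from the separated molecules, by 4.4 kcal/mol.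

Where does the step lead? The path ends with a -44.2 kcal/mol reaction energy in electronic energy between the minima at the two ends of the path at ωB97M-V/def2-TZVP//B3LYP-D3(BJ)/def2-SVP in the gas phase. The geometry's own method returns a -42.4 kcal/mol reaction energy in electronic energy between the minima at the two ends of the path at B3LYP-D3(BJ)/def2-SVP in the gas phase. The step also carries a -51.9 kcal/mol reaction energy in electronic energy between the separate, relaxed molecules of the two sides at ωB97M-V/def2-TZVP//B3LYP-D3(BJ)/def2-SVP in the gas phase. The blind forecast of -38.0 kcal/mol for the reaction energy in electronic energy between the separate, relaxed molecules of the two sides at ωB97M-V/def2-TZVP//B3LYP-D3(BJ)/def2-SVP in the gas phase was 13.9 kcal/mol too high.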